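Look at the two structures with me, `CC(C)(C)[N+:3]([CH3:4])([O-:1])O` on the left and `[CH3:4][O:1][N:3](O)C(C)(C)C` on the right. On seeing them, the forecaster thought of a methyl group hopping from a positively charged nitrogen to the negatively charged oxygen next door. What has to happen as drawn? C4-N3 breaks, C4-O1 forms, and the reacting atoms C4, N3 and O1 make up a ring of three atoms at the transition state.

Now follow the reasoning of somebody who has no numbers at all. The forecaster pictured the migrating carbon passing over the nitrogen-oxygen link, partly bonded to both ends at once. It reasoned that a shift of this kind, done in a single act, would be electronically disfavoured. The forecaster argued that the moving carbon would carry too little positive charge for anything to stabilise. The barrier was therefore expected to lie above that of a cationic shift of the same type, in a range where simple homolysis of the carbon-nitrogen bond could compete. What about the geometry? The forecaster thought that the collapse of the charge separation would pull the transition state toward the reactant side. Yet it reasoned that a bridged arrangement should force the two partial bonds to similar lengths, with the forming one expected to be slightly the shorter. The forecaster concluded that the transition state would be central.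

Let us turn to the calculation, beginning with geometry. At the start the optimised structure has C4-N3 at 1.50 Å at the reactant end of the path. Where is that bond at the saddle point? You find C4-N3 at 1.81 Å at the transition state. On this distance, the forecast of 2.02 Å for C4-N3 came out 0.21 Å too long. The other partial bond comes next: the saddle point shows C4-O1 at 1.87 Å. The forecast of 1.98 Å for C4-O1 came out 0.11 Å too long, which counts as a hit. The guess that the forming bond would be slightly the shorter did not hold, though: C4-O1 is slightly the longer of the two.

How far have the bonds come? A convention is needed before you can ask that: by bond order is meant the Wiberg bond order in the IAO basis, by charge the IAO charge, at B3LYP-D3(BJ)/def2-SVP. With this in hand, C4-N3 stands at 48% of its change in bond order at the transition state, and C4-O1 stands at 37% of its change in bond order. Averaging is done for you: on average the two forming and breaking bonds stand at 43% of their change in bond order. As for the place of the saddle point along the path, the blind forecast that the transition state would be central holds: the transition state is central.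

Now the height. One more convention: unless something else is named, an energy here is an electronic energy at ωB97M-V/def2-TZVP on geometries from B3LYP-D3(BJ)/def2-SVP in the gas phase, and a barrier is counted from the minimum at the reactant end of the path. How high is the climb? The calculation gives a barrier in electronic energy above the minimum at the reactant end of the path at ωB97M-V/def2-TZVP//B3LYP-D3(BJ)/def2-SVP in the gas phase that comes to 66.0 kcal/mol. For that quantity, the blind forecast of 44.0 kcal/mol for the barrier in electronic energy above the minimum at the reactant end of the path at ωB97M-V/def2-TZVP//B3LYP-D3(BJ)/def2-SVP in the gas phase came out 22.0 kcal/mol too low.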